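On seeing the two structures, the forecaster thought of a ring closure in one go, with the four-carbon chain of one molecule meeting the double bond of the other at both ends. The drawn structures are `[CH2:9]=[CH:1][C:4](=[CH2:5])Cl` and `[CH2:8]=[CH:3]C(=O)OC`, and the product is `COC(=O)[C@@H:3]1[CH2:9][CH:1]=[C:4](Cl)[CH2:5][CH2:8]1`, a ring of six carbons that carries chlorine and the ester group. For naming, partner A is `[CH2:9]=[CH:1][C:4](=[CH2:5])Cl`, which bears C1, C4, C5 and C9, and partner B is `[CH2:8]=[CH:3]C(=O)OC`, which bears C3 and C8. Two new bonds are needed: C9-C3 forms and C5-C8 forms. In the drawn product C1-C4 rises to a double bond, while C9-C1, C4-C5 and C3-C8 drop to single bonds. Chlorine stands on C4, the ester group on C3, and C8 is the bare methylene end of partner B.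

The forecaster reasoned that the ester group pulls electron density out of the double bond, and that C8 should therefore be the carbon most open to attack. It reasoned that C5 should be the richest end of the four-carbon chain, since C5 stands next to the carbon that bears chlorine. The forecaster concluded that the bond between these two carbons should be the tighter contact at the saddle point. The forecaster expected the other contact to stay noticeably longer, since C3 would have to change its shape against the carbonyl group joined to it.

For the height of the climb, the forecaster judged that bending both molecules out of their flat shapes should cost a moderate amount, since chlorine was thought to help the four-carbon chain only slightly. It reasoned that bringing two free molecules into one assembly would add an entropic penalty to the free energy. The forecaster pictured a saddle point that would come early, with both new contacts still long and both molecules only mildly bent.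

Now to the geometry. In the calculation the reacting atoms form a ring of six atoms at the saddle point, in the endo arrangement with the ester carbonyl group s-cis to the C3-C8 double bond, and the path has a single stage. The optimised saddle point has C9-C3 at 2.46 Å at the transition state. On this contact, the forecast of 2.42 Å for C9-C3 was 0.04 Å too short, which counts as a hit. The same structure shows C5-C8 at 2.11 Å. The forecast of 2.15 Å for C5-C8 was 0.04 Å too long, which counts as a hit. Once the ring has closed, the path ends with C9-C3 at 1.54 Å at the product end of the path and C5-C8 at 1.53 Å.

How far along are the bonds at that point? A word on definitions comes before the answer: the charges are IAO charges and the bond orders are of Wiberg's kind, in the IAO basis, at B3LYP-D3(BJ)/def2-SVP. By that count, C9-C3 stands at 25% of its change in bond order at the transition state, and C5-C8 stands at 43% of its change in bond order. Over the pair, the two forming bonds have made 34% of their change in bond order on average. As to where the saddle point lies on the path, the blind forecast that the transition state would be early holds: the saddle point is early.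

What does it cost to bend each molecule into that shape? For all energies, what follows is free energy (low modes after Grimme, 1 atm) at ωB97M-V/def2-TZVP on geometries from B3LYP-D3(BJ)/def2-SVP in the gas phase wherever nothing else is named, with each barrier counted from the separated molecules. Splitting the electronic barrier into its parts, the analysis finds that the electronic distortion energy of partner B at B3LYP-D3(BJ)/def2-SVP in the gas phase, 8.3 kcal/mol, is smaller than that of partner A, 18.1 kcal/mol. Set against these costs is an electronic interaction energy of -16.2 kcal/mol between the two distorted partners at the transition state at B3LYP-D3(BJ)/def2-SVP in the gas phase. What remains is a barrier in electronic energy above the separated molecules at B3LYP-D3(BJ)/def2-SVP in the gas phase that comes to 10.1 kcal/mol. The ring closure itself comes with a -28.4 kcal/mol reaction energy in free energy (low modes after Grimme, 1 atm) between the separate, relaxed molecules of the two sides at ωB97M-V/def2-TZVP//B3LYP-D3(BJ)/def2-SVP in the gas phase. The choice of method also matters for the climb: with the saddle point and the minima on both sides kept as optimised at B3LYP-D3(BJ)/def2-SVP, the barrier in free energy (low modes after Grimme, 1 atm) above the separated molecules in the gas phase comes to 25.7 kcal/mol at B3LYP-D3(BJ)/def2-SVP, 29.4 kcal/mol at B3LYP-D3(BJ)/def2-TZVP, 30.0 kcal/mol at ωB97X-D/def2-SVP, 33.2 kcal/mol at ωB97X-D/def2-TZVP and 32.6 kcal/mol at ωB97M-V/def2-TZVP. Regarding that final value, the blind forecast of 27.5 kcal/mol for the barrier in free energy (low modes after Grimme, 1 atm) above the separated molecules at ωB97M-V/def2-TZVP//B3LYP-D3(BJ)/def2-SVP in the gas phase was 5.1 kcal/mol too low.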